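How high is the barrier of this step, and which of its many numbers should I call the barrier?

Let us start with what the drawing shows: `C/[CH:3]=[CH:9]/[CH:2]=[CH2:5].c1coc(C[CH:4]=[O:7])n1>>C[C@@H:3]1[CH:9]=[CH:2][CH2:5][C@H:4](Cc2ncco2)[O:7]1`. On the left, C3 carries a methyl group and stands at one end of the chain C3, C9, C2, C5, while C5 is a bare methylene end. In the other molecule, C4 is the aldehyde carbon, double-bonded to O7, and a methylene group links C4 to an oxazole ring. Two bonds form, C5-C4 and C3-O7, and they close a ring of six atoms. C2-C9 rises to a double bond, and C3-C9, C2-C5 and C4-O7 drop to single bonds. As drawn, from left to right, this step is a hetero-Diels-Alder reaction of a diene with a heterodienophile. The transition state here is endo, and its reacting atoms form a ring of six atoms.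

From the structures one would expect this aldehyde to be a reluctant partner for the diene. The forecaster reasoned that the methylene would keep the oxazole from conjugating with C4. It expected the carbonyl pi bond to be neither strongly polarised nor lowered in energy. The forecaster also reasoned that the strong carbonyl pi bond would make this step less exothermic than an all-carbon one. It expected the step to stay downhill because the product would keep an alkene and gain a ring.

Before any number, we need a convention: unless the sentence names something else, read every energy as electronic energy at ωB97M-V/def2-TZVP on geometries from B3LYP-D3(BJ)/def2-SVP in the gas phase and every barrier as measured from the separated molecules. On that footing, the calculation gives a barrier of 19.1 kcal/mol at ωB97M-V/def2-TZVP//B3LYP-D3(BJ)/def2-SVP in the gas phase, in electronic energy, above the separated molecules. The blind forecast of 28.0 kcal/mol for the barrier in electronic energy above the separated molecules at ωB97M-V/def2-TZVP//B3LYP-D3(BJ)/def2-SVP in the gas phase came out 8.9 kcal/mol too high.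

Now keep the same saddle point and change only the kind of energy. Zero-point energy is the vibrational energy that a molecule keeps even at absolute zero. With that term included, the step has a barrier of 21.5 kcal/mol at ωB97M-V/def2-TZVP//B3LYP-D3(BJ)/def2-SVP in the gas phase, in electronic energy with zero-point energy, above the separated molecules. Enthalpy brings a barrier of 20.4 kcal/mol at ωB97M-V/def2-TZVP//B3LYP-D3(BJ)/def2-SVP in the gas phase, in enthalpy, above the separated molecules. Moving on to free energy, we reach a barrier of 34.9 kcal/mol at ωB97M-V/def2-TZVP//B3LYP-D3(BJ)/def2-SVP in the gas phase, in free energy (harmonic, 1 atm), above the separated molecules. Treating the low modes after Grimme yields a barrier of 35.6 kcal/mol at ωB97M-V/def2-TZVP//B3LYP-D3(BJ)/def2-SVP in the gas phase, in free energy (low modes after Grimme, 1 atm), above the separated molecules. Changing the standard state leads to a barrier of 33.0 kcal/mol at ωB97M-V/def2-TZVP//B3LYP-D3(BJ)/def2-SVP in the gas phase, in free energy (harmonic, 1 M), above the separated molecules. The same change with the low modes after Grimme leads to a barrier of 33.7 kcal/mol at ωB97M-V/def2-TZVP//B3LYP-D3(BJ)/def2-SVP in the gas phase, in free energy (low modes after Grimme, 1 M), above the separated molecules. Seen as a shift, the barrier, counted from the separated molecules, rises by 14.6 kcal/mol when free energy (low modes after Grimme, 1 M) takes the place of electronic energy at B3LYP-D3(BJ)/def2-SVP in the gas phase.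

Next, keep the geometries and the electronic energy, and vary only the method. Side by side, the barrier in electronic energy above the separated molecules in the gas phase, always with the saddle point and the minima on both sides as optimised at B3LYP-D3(BJ)/def2-SVP, comes to 14.1 kcal/mol at B3LYP-D3(BJ)/def2-SVP, 22.3 kcal/mol at B3LYP/6-31G(d), 12.0 kcal/mol at PBE0-D3(BJ)/def2-SVP, 20.3 kcal/mol at ωB97X-D/def2-TZVP and 19.1 kcal/mol at ωB97M-V/def2-TZVP. Take the methods one at a time. With B3LYP-D3(BJ)/def2-SVP as the reference, B3LYP/6-31G(d)//B3LYP-D3(BJ)/def2-SVP gives a barrier, counted from the separated molecules, that is 8.2 kcal/mol higher, in electronic energy in the gas phase. In the same way, with B3LYP-D3(BJ)/def2-SVP as the reference, PBE0-D3(BJ)/def2-SVP//B3LYP-D3(BJ)/def2-SVP gives a barrier, counted from the separated molecules, that is 2.1 kcal/mol lower, in electronic energy in the gas phase. Likewise, with B3LYP-D3(BJ)/def2-SVP as the reference, ωB97X-D/def2-TZVP//B3LYP-D3(BJ)/def2-SVP gives a barrier, counted from the separated molecules, that is 6.2 kcal/mol higher, in electronic energy in the gas phase.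

Where does the step lead? The path ends with a -24.7 kcal/mol reaction energy at ωB97M-V/def2-TZVP//B3LYP-D3(BJ)/def2-SVP in the gas phase, in electronic energy, between the minima at the two ends of the path. The geometry method gives a -22.5 kcal/mol reaction energy at B3LYP-D3(BJ)/def2-SVP in the gas phase, in electronic energy, between the minima at the two ends of the path. The calculation also finds a -30.3 kcal/mol reaction energy at ωB97M-V/def2-TZVP//B3LYP-D3(BJ)/def2-SVP in the gas phase, in electronic energy, between the separate, relaxed molecules of the two sides. The blind forecast of -16.0 kcal/mol for the reaction energy in electronic energy between the separate, relaxed molecules of the two sides at ωB97M-V/def2-TZVP//B3LYP-D3(BJ)/def2-SVP in the gas phase came out 14.3 kcal/mol too high.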